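Which bonds change when this oxoketene meets formaldehyde, and what can I carry from its barrier to a further step?

Start with the drawing, which gives you the groups on the reacting atoms: `CC[C:7](=[C:3]=[O:8])[C:5](C)=[O:6].[CH2:1]=[O:10]>>CC[C:7]1=[C:5](C)[O:6][CH2:1][O:10][C:3]1=[O:8]`.

As drawn, from left to right, this step is a [4+2] cycloaddition of an alpha-oxoketene with a carbonyl compound to a 1,3-dioxin-4-one.

In the oxoketene, C7 carries an ethyl group and has two further carbon neighbours. One is C3, the ketene carbon, double-bonded to both C7 and O8. The other is C5, which carries a methyl group and is double-bonded to O6, and these make up an acetyl group. The partner is formaldehyde, with C1 as a methylene end double-bonded to O10.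

Now take the bonds one at a time. Two bonds form: O6-C1 joins the acetyl oxygen to the formaldehyde carbon, and C3-O10 joins the ketene carbon to the formaldehyde oxygen. C1-O10 drops to a single bond. O6-C5 drops to a single bond, C7-C3 drops to a single bond, and C5-C7 rises to a double bond. The product is a six-membered ring of C7, C5, O6, C1, O10 and C3, in which C3 is a carbonyl carbon bearing O8.

Every barrier is taken from the separated molecules; all barriers rest on electronic energies from B3LYP-D3(BJ)/def2-SVP; every structure stays as optimised in the gas phase; a solvent model changes the energy alone.

In the gas phase this step's barrier is 2.4 kcal/mol; in a conductor-like polarizable continuum model of acetonitrile it is 4.8 kcal/mol, a shift of +2.4 kcal/mol with the change of medium.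

With 86 steps of this class counted, the barrier shifts by a median of +2.6 kcal/mol, in eight of ten steps by +1.2 kcal/mol to +3.4 kcal/mol; this step belongs to those counted and lies within that span.

Where a further step of this class comes in, the class's rule gives that step's barrier in the conductor-like model of acetonitrile as the one in the gas phase plus 2.6 kcal/mol; the margin on that is 1.4 kcal/mol (so far does the span reach from its median); such a margin leaves the continuum model's own error aside; with 1.4 kcal/mol of margin on 2.6 kcal/mol, eight cases of ten share the sign of the shift, while its size runs from +1.2 kcal/mol to +3.4 kcal/mol.

Carried out on this step, the rule gives 2.4 kcal/mol plus 2.6 kcal/mol, that is 5.0 kcal/mol; the calculation in the conductor-like model of acetonitrile gives 4.8 kcal/mol; the two lie 0.2 kcal/mol apart, inside the margin; the barrier in the gas phase, left as it is, lies 2.4 kcal/mol from the value computed in the conductor-like model of acetonitrile.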